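Look at `C=[C:4]([C:9](=C)C)[NH:6]CN>>C=[C-:4][N@@H+:6](CN)[C:9](=C)C` and ask yourselves which groups sit on or next to the reacting atoms. A carbon-nitrogen bond forms and a carbon-carbon bond breaks: this step and the other members of its class, steps that start from one molecule, taken from two public data sets and computed anew, share this pattern of bonds. Of a structure only the changing bonds, and which of them have an atom in common, decide on membership; 10 non-hydrogen atoms is the largest member's size.

What do you have in the reactant? It is one open-chain molecule, a diene in which two carbon-carbon double bonds, each ending in a methylene group, are joined through the single bond C4-C9. C4 carries one of those methylene groups and the nitrogen N6. C9 carries the other methylene group and a methyl group. N6 is a secondary amine nitrogen: it bears C4, one hydrogen and an aminomethyl group. Now trace the chain N6, C4, C9: you see that N6 and C9 stand two bonds apart, with C4 between them.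

Which bonds change? The two changing bonds have C9 in common: N6-C9 forms and C4-C9 breaks. What is new in the product? N6 bears four groups, C4, C9, the aminomethyl group and its hydrogen, and it has a formal positive charge. C4 bears its methylene double bond and N6, with no hydrogen, and it has a formal negative charge. Is there a ring in either drawn structure? There is none.

On geometries from B3LYP-D3(BJ)/def2-SVP throughout: electronic energies in the gas phase, with barriers from the minimum at the reactant end of the path. This step's barrier reads 93.5 kcal/mol at B3LYP-D3(BJ)/def2-SVP and 94.8 kcal/mol at ωB97M-V/def2-TZVP, a move by +1.3 kcal/mol. Among the 297 steps of its class computed alike the median move is -1.9 kcal/mol; between -5.2 kcal/mol and +5.7 kcal/mol lie eight of ten: this step lies inside that span. Here the allowance outweighs the class's median move, -1.9 kcal/mol; the barrier at ωB97M-V/def2-TZVP of a next step computed alike is estimated by its barrier at B3LYP-D3(BJ)/def2-SVP with the class's median added, give or take 7.6 kcal/mol: eight of ten or more of the counted steps lay inside. On this step itself the barrier at B3LYP-D3(BJ)/def2-SVP lies 1.3 kcal/mol from the one at ωB97M-V/def2-TZVP; the median added brings it to 91.6 kcal/mol, 3.2 kcal/mol away: within the allowance; here the barrier at B3LYP-D3(BJ)/def2-SVP taken as it is lies nearer than the sum. The 297 steps counted include this step.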